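The groups at the reacting atoms can be read straight off the drawing: `O=C1CC[N+:3](=[CH2:9])[N-:8]1.COC(=O)O[CH:4]=[CH2:5]>>COC(=O)O[C@H:4]1[N:8]2C(=O)CC[N:3]2[CH2:9][CH2:5]1`. As drawn, from left to right, this step is a 1,3-dipolar cycloaddition of an azomethine imine to an alkene. The azomethine imine is a five-membered ring of N3, N8, a carbonyl carbon and two methylene carbons. N8 carries the formal negative charge and is bonded to N3 and directly to the carbonyl carbon. N3 carries the formal positive charge and is joined by a double bond to C9, a methylene end outside the ring. In the alkene, C4 bears one hydrogen and the oxygen of the methoxycarbonyloxy group, and C5 is a methylene end with no substituent. Two bonds form, C9-C5 and N8-C4. C9-N3 drops to a single bond, and C5-C4 drops to a single bond. The product carries no formal charge. In the product a new five-membered ring runs through N3, C9, C5, C4 and N8, and it shares both nitrogens with the ring of the azomethine imine. C4 there is bonded to N8, C5, the carbonate oxygen and one hydrogen, and it is drawn with one defined configuration. A solvent model enters by single points alone, on the geometries optimised in the gas phase; each barrier stands above the separated molecules; the barriers told here are electronic energies, all at B3LYP-D3(BJ)/def2-SVP. This step has a barrier of 8.4 kcal/mol in a conductor-like polarizable continuum model of acetonitrile and one of 7.0 kcal/mol in the SMD (solvation model based on density) continuum model of acetonitrile: a change of -1.4 kcal/mol. In the class as counted, 247 steps, eight of ten shifts lie from -1.2 kcal/mol to -0.4 kcal/mol, around a median of -0.7 kcal/mol; this step, itself counted, lies below that span. When a further step of the class is taken up, the barrier in the conductor-like model of acetonitrile less 0.7 kcal/mol serves as the estimate of the one in the SMD model of acetonitrile, in most cases within 0.5 kcal/mol, the farthest that the span runs from its median; that margin is on the change of model alone; at 0.5 kcal/mol the margin is over half of the median's 0.7 kcal/mol: the rule says which way the barrier shifts rather than how far. For the step at hand, 8.4 kcal/mol less 0.7 kcal/mol gives 7.7 kcal/mol; in the SMD model of acetonitrile the calculation finds 7.0 kcal/mol; the gap, 0.7 kcal/mol, lies outside the margin; without the 0.7 kcal/mol of the rule the gap is 1.4 kcal/mol.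

How often such an estimate holds was counted on some computed cases of the class; for further cases it may hold less often.

On the same geometries the more reliable ωB97M-V/def2-TZVP puts this step's gas-phase barrier 7.2 kcal/mol higher than B3LYP-D3(BJ)/def2-SVP does.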